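`FC(F)(F)c1ccc(-c2cc[c:7]([N:5]=[N+:8]=[N-:3])[n:9]c2)cc1`

Notes to self on this one, structures for now. The azide group sits on C7, a carbon of a pyridine ring, and it is attached through N5. N8 is the central azide nitrogen and carries the formal plus charge, and N3 is the terminal nitrogen and carries the formal minus charge. N9 is the ring nitrogen of the pyridine and a direct neighbour of C7. N9 bears no substituent in the reactant, and its two bonded neighbours are C7 and an unlabelled ring carbon with one hydrogen. The other ring neighbour of C7 is also an unlabelled carbon with one hydrogen. The one further substituent on the pyridine stands para to C7: a phenyl ring, which carries a trifluoromethyl group para to the bond joining the two rings. That aryl group sits on none of the labelled atoms, and one ring carbon lies between its point of attachment and N9.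

With labels, the step runs `FC(F)(F)c1ccc(-c2cc[c:7]([N:5]=[N+:8]=[N-:3])[n:9]c2)cc1>>FC(F)(F)c1ccc(-c2cc[c:7]3[n:5][n:8][n:3][n:9]3c2)cc1`.

As drawn, from left to right, this step is an azide-tetrazole ring closure.

Now the atoms, left to right. One molecule goes in and one comes out, with the same atoms on both sides. The one new connection joins the end of the azide chain to the ring nitrogen: N9-N3 forms. No bond breaks as drawn. C7, N5, N8, N3 and N9 now make a five-membered ring, and four of its five atoms are nitrogen. C7 and N9 are the two atoms this ring shares with the six-membered ring of the old pyridine, which gives a fused bicycle. C7-N5, drawn as a single bond in the reactant, gains double-bond character. N9 goes from two bonded neighbours to three and stands at the ring fusion. N3 ends up bonded to N8 and N9, and N5 ends up bonded to C7 and N8. The formal charges on N8 and N3 are gone in the drawn product, which shows none. The phenyl ring and its trifluoromethyl group come through untouched, on the same pyridine carbon, para to C7.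

A bond's progress is the share made of its change in Wiberg bond order from end to end of the path; the energies, electronic, in the gas phase, at B3LYP-D3(BJ)/def2-SVP, count from the minimum at the reactant end of the path. The barrier comes to 20.9 kcal/mol, the reaction energy to +2.2 kcal/mol. The saddle point has N9-N3 at 1.97 Å (bond order 0.46). 37%: so far the forming bond has come at the saddle point; over 382 steps of the class, computed alike, the median is 36%, and the middle eight tenths run from 23% to 39%: this step lies inside that span. Halved at the median of their reaction energies, +0.9 kcal/mol, these steps show a median of 25% at the saddle points of the half with the lower reaction energies and of 38% in the other half: in this class the bonds have come less far at the saddle points of the steps with the lower reaction energies; this step is of the half with the higher reaction energies. Three classes, computed alike and ordered by their median reaction energies, each with that median and, behind it, the median of how far the bonds have come at its saddle points: a 1,3-dipolar cycloaddition of a sulfine (a thiocarbonyl oxide) to an alkyne, 405 steps: -57.5 kcal/mol, 30%; a propargyl Claisen-type [3,3]-sigmatropic rearrangement to an allene, 120 steps: -24.9 kcal/mol, 38%; this step's class, 382 steps: +0.9 kcal/mol, 36%. Within 13 points of the median of this step's class: there lie eight of ten or more of its steps, and so much a next step of the class has to allow for; less far the lower that next step's reaction energy. B3LYP-D3(BJ)/def2-SVP puts this step's reaction energy too high: on the same geometries ωB97M-V/def2-TZVP gives -3.7 kcal/mol. In electronic energy the step is therefore downhill, not uphill. At ωB97M-V/def2-TZVP the median reaction energy for this step's class would be about -5 kcal/mol in place of +0.9 kcal/mol, so over half of the steps counted for it are downhill, not uphill. At ωB97M-V/def2-TZVP the median reaction energy for the 1,3-dipolar cycloaddition of a sulfine to an alkyne would be about -50 kcal/mol in place of -57.5 kcal/mol.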